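Start with the groups on the reacting atoms, as drawn here: `CNC(=O)[C@H:8]([CH3:3])[N+:5](C)(C)[O-:2]>>CNC(=O)[CH:8]=[CH2:3].C[N:5](C)[OH:2]`. What sits on C8? A hydrogen, the carbonyl carbon of a methylamide group, the methyl carbon C3 and the nitrogen N5, and C8 is drawn as a stereocentre. And what do its neighbours carry? C3 carries H3 and two further hydrogens, while N5 carries two methyl groups and the oxygen O2, with a formal positive charge on N5 and a formal negative charge on O2. As drawn, from left to right, this step is a Cope elimination.

You start from one molecule, an amine oxide that also carries an amide, and you end with two. What are they? One is `[CH2:3]=[CH:8]C(=O)NC`, an acrylamide with one methyl group on its amide nitrogen. The other is `C[N:5](C)[OH:2]`, a hydroxylamine with two methyl groups on N5 and with the former H3 on O2. Which bond is new? H3-O2 forms, as H3 passes from C3 to O2. Which bonds are gone? H3-C3 breaks, and C8-N5 breaks. C3-C8 rises to a double bond, with C3 now a methylene end. Both products are drawn without formal charges.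

By reaction energy is meant the difference between the separate, relaxed molecules of the two sides; all energies are electronic energies in the gas phase; one set of geometries, optimised at B3LYP-D3(BJ)/def2-SVP, serves both levels. For this step the calculation gives a reaction energy of 6.4 kcal/mol at B3LYP/def2-SVP and of 15.2 kcal/mol at B3LYP-D3(BJ)/def2-SVP; that is a shift of +8.8 kcal/mol. Within the class, over 61 counted steps, the median shift is +8.2 kcal/mol and eight of ten fall between +6.5 kcal/mol and +10.3 kcal/mol; among those counted, this step lies inside that span. For a further step in this class, add 8.2 kcal/mol to the value at B3LYP/def2-SVP, and the result estimates that step's reaction energy at B3LYP-D3(BJ)/def2-SVP, with a margin of 2.1 kcal/mol (how far that span reaches from its median); it is the shift's spread that the margin measures: how near either level comes to the true value is another matter. Applied to this step, the rule turns 6.4 kcal/mol into 14.6 kcal/mol (plus 8.2 kcal/mol), against 15.2 kcal/mol at B3LYP-D3(BJ)/def2-SVP, 0.6 kcal/mol away, inside the margin.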